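`Br[C:5]#[N+:1][O-:7].C[Si](C)(C)/[CH:9]=[CH:2]/C`

What is the barrier of the step below, and how does that number vary with the kind of energy and the starting point of the count?

Bromine sits on C5, which is joined to N1 and through it to O7, while the trimethylsilyl group sits on C9 and a methyl group sits on C2 of the alkene: `Br[C:5]#[N+:1][O-:7].C[Si](C)(C)/[CH:9]=[CH:2]/C>>C[Si](C)(C)[C@H:9]1[O:7][N:1]=[C:5](Br)[C@@H:2]1C`. The bonds C5-C2 and O7-C9 form, and C2-C9 drops to a single bond.

The step drawn here, read from left to right, is a 1,3-dipolar cycloaddition of a nitrile oxide to an alkene.

The forecaster reasoned that the linear dipole would need little distortion. It reasoned that the bromine would keep the dipole reactive. The forecaster expected the trimethylsilyl group and the methyl group on the reacting carbons to raise the cost of bringing the partners together. For the reaction energy, the forecaster reasoned that two pi bonds would be exchanged for two new sigma bonds, and it expected the product to gain a carbon-nitrogen double bond in its ring. It concluded that the exchange should release energy.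

Unless something else is named, an energy here is an electronic energy at ωB97M-V/def2-TZVP on geometries from B3LYP-D3(BJ)/def2-SVP in the gas phase and a barrier is counted from the separated molecules.

On this convention the calculation gives an 8.9 kcal/mol barrier in electronic energy above the separated molecules at ωB97M-V/def2-TZVP//B3LYP-D3(BJ)/def2-SVP in the gas phase. As to that barrier, the blind forecast of 14.0 kcal/mol for the barrier in electronic energy above the separated molecules at ωB97M-V/def2-TZVP//B3LYP-D3(BJ)/def2-SVP in the gas phase was 5.1 kcal/mol too high.

Zero-point energy included, the step shows a 9.6 kcal/mol barrier in electronic energy with zero-point energy above the separated molecules at ωB97M-V/def2-TZVP//B3LYP-D3(BJ)/def2-SVP in the gas phase. Enthalpy brings an 8.8 kcal/mol barrier in enthalpy above the separated molecules at ωB97M-V/def2-TZVP//B3LYP-D3(BJ)/def2-SVP in the gas phase. Free energy then brings a 22.0 kcal/mol barrier in free energy (harmonic, 1 atm) above the separated molecules at ωB97M-V/def2-TZVP//B3LYP-D3(BJ)/def2-SVP in the gas phase.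

The treatment of low modes after Grimme gives each vibration an entropy between that of a harmonic oscillator and that of a free rotor, closer to the rotor the softer the vibration, while zero-point energy and enthalpy stay harmonic. With this treatment the step has a 22.2 kcal/mol barrier in free energy (low modes after Grimme, 1 atm) above the separated molecules at ωB97M-V/def2-TZVP//B3LYP-D3(BJ)/def2-SVP in the gas phase. Turning to the other standard state, the harmonic treatment yields a 20.1 kcal/mol barrier in free energy (harmonic, 1 M) above the separated molecules at ωB97M-V/def2-TZVP//B3LYP-D3(BJ)/def2-SVP in the gas phase, and the treatment of low modes yields a 20.3 kcal/mol barrier in free energy (low modes after Grimme, 1 M) above the separated molecules at ωB97M-V/def2-TZVP//B3LYP-D3(BJ)/def2-SVP in the gas phase.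

The count may also start from the complex of the two partners, the minimum at the reactant end of the path. From that complex the calculation places a 12.6 kcal/mol barrier in electronic energy above the complex of the two partners at ωB97M-V/def2-TZVP//B3LYP-D3(BJ)/def2-SVP in the gas phase. The same zero carries a 14.7 kcal/mol barrier in free energy (low modes after Grimme, 1 atm) above the complex of the two partners at ωB97M-V/def2-TZVP//B3LYP-D3(BJ)/def2-SVP in the gas phase. Counted from the complex of the two partners the barrier in electronic energy at B3LYP-D3(BJ)/def2-SVP in the gas phase is 6.1 kcal/mol higher than counted from the separated molecules. One caution: in a basis of this size each partner borrows the other's basis functions once the two are close, which lowers the complex and the transition state by a few kcal/mol against the separated molecules (basis-set superposition).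

Where does the step lead? The step has a reaction energy that comes to -56.1 kcal/mol in electronic energy between the separate, relaxed molecules of the two sides at ωB97M-V/def2-TZVP//B3LYP-D3(BJ)/def2-SVP in the gas phase. The blind forecast of -46.0 kcal/mol for the reaction energy in electronic energy between the separate, relaxed molecules of the two sides at ωB97M-V/def2-TZVP//B3LYP-D3(BJ)/def2-SVP in the gas phase was 10.1 kcal/mol too high. The path has a reaction energy that comes to -52.4 kcal/mol in electronic energy between the minima at the two ends of the path at ωB97M-V/def2-TZVP//B3LYP-D3(BJ)/def2-SVP in the gas phase. The same path also has a reaction energy that comes to -43.6 kcal/mol in electronic energy between the minima at the two ends of the path at B3LYP-D3(BJ)/def2-SVP in the gas phase.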